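For the step `C[C:2]([CH3:8])=[C:9](C)[CH-:4][N+:3]#[C:6]c1ccco1>>C[C:2](=[CH2:8])/[C:9](C)=[CH:4]\[N:3]=[CH:6]\c1ccco1`, which bonds change, what barrier do two calculations on one set of geometries give, and what does that allow for a next step of the same class?

H8-C6 has to be made and H8-C8 has to be broken. As drawn, from left to right, this step is a [1,6] shift of hydrogen from a methyl group, cis to the dipole on the far carbon of the vinyl group, to the nitrile carbon of a C-vinyl nitrile ylide, giving a 2-azatriene. In the reactant `C[C:2]([CH3:8])=[C:9](C)[CH-:4][N+:3]#[C:6]c1ccco1`, C6 carries a furan ring, attached through the ring carbon next to oxygen, and is triply bonded to N3, which bears the formal positive charge. N3 is singly bonded to C4, a carbon with one hydrogen and the formal negative charge. C4 is joined to C9, which bears a methyl group and is double-bonded to C2. C2 carries a second methyl group and C8, the methyl carbon that holds H8. In the same step, C8-C2 rises to a double bond, C2-C9 drops to a single bond and C9-C4 rises to a double bond. The product `[CH2:8]=[C:2](C)/[C:9](C)=[CH:4]\[N:3]=[CH:6]\c1ccco1` is neutral: C8 is a terminal methylene carbon, and C6 now bears the former H8 beside the furan ring, with a double bond to N3.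

Both barriers are electronic energies in the gas phase, counted from the reactant at its lowest located minimum, on geometries from B3LYP-D3(BJ)/def2-SVP. At B3LYP-D3(BJ)/def2-SVP this step's barrier is 12.5 kcal/mol, at B3LYP-D3(BJ)/def2-TZVP 14.0 kcal/mol: a move by +1.5 kcal/mol. In its class the 166 steps computed alike have a median move of +1.4 kcal/mol; eight of ten of those steps lie between +1.1 kcal/mol and +1.7 kcal/mol: this step lies inside that span. What carries over to a next step computed alike is the barrier at B3LYP-D3(BJ)/def2-SVP plus the class's median, with an allowance of 0.3 kcal/mol, as an estimate of the barrier at B3LYP-D3(BJ)/def2-TZVP: no fewer than eight of ten counted steps lay within the allowance. With nothing added this step's barriers at B3LYP-D3(BJ)/def2-SVP and at B3LYP-D3(BJ)/def2-TZVP lie 1.5 kcal/mol apart; the sum comes to 13.9 kcal/mol with the median, 0.1 kcal/mol away: within the allowance. This step is itself among the 166 steps counted.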